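In the diene `[CH2:2]=[CH:3][C:9](=[CH2:4])C(F)(F)F` the trifluoromethyl group sits on C9, an inner carbon of the four-carbon chain, and both ends, C2 and C4, are unsubstituted methylene carbons. C4 is directly bonded to C9, whereas C2 is separated from it by C3. The partner is the aldehyde `[O:6]=[CH:1]C1CC1`, whose carbonyl carbon C1 carries a cyclopropyl ring and whose oxygen is O6. The labelled reaction is `FC(F)(F)[C:9]([CH:3]=[CH2:2])=[CH2:4].C1CC1[CH:1]=[O:6]>>FC(F)(F)[C:9]1=[CH:3][CH2:2][C@H:1](C2CC2)[O:6][CH2:4]1`.

As drawn, two bonds form: C2-C1 is the new carbon-carbon bond and C4-O6 is the new carbon-oxygen bond. C2-C3, C9-C4 and C1-O6 each drop to a single bond, and C3-C9 rises to a double bond. The product `FC(F)(F)[C:9]1=[CH:3][CH2:2][C@H:1](C2CC2)[O:6][CH2:4]1` is a six-membered ring that holds one oxygen; the cyclopropyl group remains on C1 and the trifluoromethyl group on C9, now a carbon of the ring's double bond. At the saddle point the reacting atoms form a ring of six atoms, in the endo arrangement.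

Two questions remain open once the structures have been read. How high is the barrier of this step? By how much does that number differ when other levels are applied to the same optimised structures? One convention comes beforehand: what follows is electronic energy at B3LYP-D3(BJ)/def2-SVP in the gas phase wherever nothing else is named, with each barrier counted from the separated molecules.

At the level of the geometries, the calculation places the saddle point at a 20.8 kcal/mol barrier in electronic energy above the separated molecules at B3LYP-D3(BJ)/def2-SVP in the gas phase, and the ring closure comes with a -25.9 kcal/mol reaction energy in electronic energy between the separate, relaxed molecules of the two sides at B3LYP-D3(BJ)/def2-SVP in the gas phase.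

The next level on these structures yields a 24.6 kcal/mol barrier in electronic energy above the separated molecules at B3LYP-D3(BJ)/def2-TZVP//B3LYP-D3(BJ)/def2-SVP in the gas phase. Against the starting value, going from B3LYP-D3(BJ)/def2-SVP to B3LYP-D3(BJ)/def2-TZVP//B3LYP-D3(BJ)/def2-SVP, in electronic energy in the gas phase, raises the barrier, counted from the separated molecules, by 3.8 kcal/mol. For the two sides of the reaction the corresponding result is a -19.7 kcal/mol reaction energy in electronic energy between the separate, relaxed molecules of the two sides at B3LYP-D3(BJ)/def2-TZVP//B3LYP-D3(BJ)/def2-SVP in the gas phase.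

The remaining level returns a 27.2 kcal/mol barrier in electronic energy above the separated molecules at ωB97X-D/def2-TZVP//B3LYP-D3(BJ)/def2-SVP in the gas phase, beside a -26.4 kcal/mol reaction energy in electronic energy between the separate, relaxed molecules of the two sides at ωB97X-D/def2-TZVP//B3LYP-D3(BJ)/def2-SVP in the gas phase. Set once again against the level of the geometries, going from B3LYP-D3(BJ)/def2-SVP to ωB97X-D/def2-TZVP//B3LYP-D3(BJ)/def2-SVP, in electronic energy in the gas phase, raises the barrier, counted from the separated molecules, by 6.4 kcal/mol.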